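Look at the two drawn reactions before you think about any energy. In the first, `Fc1ccc([C:4]#[N+:5][O-:2])cc1.C[C:7]1=[CH:1]C1>>C[C@@:7]12C[C@@H:1]1[C:4](c1ccc(F)cc1)=[N:5][O:2]2`, the dipole is `[O-][N+]#Cc1ccc(F)cc1` and its partner is `CC1=CC1`. In the second, `[CH:4]#[N+:5][O-:2].C[C:7]1=[CH:1]C1>>C[C@:7]12C[C@H:1]1[CH:4]=[N:5][O:2]2`, the dipole is `[CH:4]#[N+:5][O-:2]` and the partner is unchanged. What is different? Only the group on C4: a 4-fluorophenyl ring in one member, a hydrogen in the other. Where does that group sit? Directly on an atom that gains a bond, for C4-C1 forms, and O2-C7 forms in the same step. C1 carries a hydrogen, C7 carries the methyl group, and both belong to the three-membered ring of the alkene partner. At the saddle point the reacting atoms make a ring of five atoms.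

What would you say from the structures alone? A forecaster who saw no number reasoned that the aryl ring conjugates with the dipole and stabilises its ground state. It reasoned that this stabilisation would have to be given back as the dipole bends away from linearity. The parent dipole was expected to bend at a smaller price. The forecaster thought that the fluorine, being remote, would add next to nothing to this aryl effect. The forecaster also argued that the ring would have to twist or lean as the fragments approach, which should add a further penalty. With both arguments pointing one way, the forecaster expected the hydrogen member to have the lower barrier. The gap was expected to stay limited, since the forecaster judged that a very reactive alkene partner would compress differences.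

Before any energy, fix the convention: the level is ωB97M-V/def2-TZVP//B3LYP-D3(BJ)/def2-SVP in the gas phase and the energies are given in electronic energy, unless something else is named; a barrier is counted from the separated molecules. On the question of which member, the blind forecast that the hydrogen member would have the lower barrier does not hold: the barrier in electronic energy above the separated molecules at ωB97M-V/def2-TZVP//B3LYP-D3(BJ)/def2-SVP in the gas phase for the hydrogen member, 11.4 kcal/mol, is higher than that for the 4-fluorophenyl member, 9.7 kcal/mol. As for the size of the gap, the blind forecast of 3.0 kcal/mol for the gap by which the hydrogen member would lie below the other, both barriers taken in electronic energy above the separated molecules at ωB97M-V/def2-TZVP//B3LYP-D3(BJ)/def2-SVP in the gas phase, came out 4.7 kcal/mol too large. From one member to the other, the barrier in electronic energy above the separated molecules at ωB97M-V/def2-TZVP//B3LYP-D3(BJ)/def2-SVP in the gas phase of the 4-fluorophenyl member lies 1.7 kcal/mol below that of the hydrogen member.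

Now turn to the two saddle points. A word on definitions comes next: bond orders are Wiberg bond orders in the IAO basis, at B3LYP-D3(BJ)/def2-SVP. How far along the path do they lie? In the calculation, the transition state is early in both members. What about the two new bonds, one at a time? The computed bond orders say that the two members are about the same in the mean share of their change in bond order that the two forming bonds have made, the share of its change in bond order that C4-C1 has made, the share of its change in bond order that O2-C7 has made and the synchronicity, all at the transition state.

Where does the step end? For the products, the reaction energy in electronic energy between the separate, relaxed molecules of the two sides at ωB97M-V/def2-TZVP//B3LYP-D3(BJ)/def2-SVP in the gas phase for the 4-fluorophenyl member, -75.7 kcal/mol, is lower than that for the hydrogen member, -74.3 kcal/mol. One more check uses the level of the geometries themselves, where the barrier in electronic energy above the separated molecules at B3LYP-D3(BJ)/def2-SVP in the gas phase for the 4-fluorophenyl member, 5.7 kcal/mol, is lower than that for the hydrogen member, 7.3 kcal/mol.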